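Here is today's case: `COC(=O)[c:4]1oc(=O)[cH:3][cH:7][cH:1]1.CO[C:9]#[C:2]C>>COC(=O)[C@@:4]12OC(=O)[C@@H:3]([CH:7]=[CH:1]1)[C:9](OC)=[C:2]2C`. The step drawn here, read from left to right, is a Diels-Alder reaction of a 2-pyrone with an alkyne. Two bonds have to be made, C3-C9 and C4-C2, and no bond is broken outright; four further bonds change their order. Which atoms are these? Start with the ring compound, `COC(=O)[c:4]1[cH:1][cH:7][cH:3]c(=O)o1`. It is a six-membered ring of one oxygen and five carbons. The ring oxygen is bonded to C4 on one side and to a carbonyl carbon on the other, and that carbonyl carbon is bonded to C3. The ring continues from C3 through C7 and C1 to C4. C3, C7 and C1 each carry one hydrogen, and C4 carries a methyl ester group. And the partner? That is `C[C:2]#[C:9]OC`, an alkyne whose triple bond joins C9 and C2. C9 bears a methoxy group, C2 a methyl group. Which end goes where? C9, the carbon with the methoxy group, bonds to C3, the neighbour of the ring carbonyl carbon. C2, the carbon with the methyl group, bonds to C4, the ring carbon that carries the ester group and the ring oxygen. What happens to the bonds in between? C3-C7 drops to a single bond, C1-C4 drops to a single bond, C7-C1 rises to a double bond, and C9-C2 drops from a triple to a double bond. What is new in the product? A second ring: C3 and C4 are now bridgeheads joined by three bridges of two atoms each, the carbonyl carbon with the ring oxygen, C7 with C1, and C9 with C2. In this class two molecules meet at the saddle point; level, geometries and harmonic frequencies: B3LYP-D3(BJ)/def2-SVP, gas phase; both barriers count from the separated molecules. Vibrations keep half a quantum each even at absolute zero: the zero-point energy; its change on the way to the saddle point goes into the barrier. 17.6 kcal/mol in electronic energy, 18.5 kcal/mol with zero-point energy: a correction of +0.9 kcal/mol. In the 157 reactions counted for this class the median correction is +0.7 kcal/mol, four in five from +0.5 kcal/mol to +1.0 kcal/mol. For a further reaction of the class: its electronic barrier plus 0.7 kcal/mol, margin 0.3 kcal/mol: enough in at least four of five counted reactions. This reaction's own sum, 18.3 kcal/mol, misses the computed 18.5 kcal/mol by 0.2 kcal/mol: inside the margin.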